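`CO[C:5]([C@H:4](C)[CH2:1][CH:7]=[CH2:8])=[CH2:2]`

A methoxy group sits on C5, and a methyl group sits on C4, which also carries one hydrogen. C5 is doubly bonded to the methylene end C2, and C4 is joined to C5 and to C1. C1 is a methylene joined to C7, and C7 is doubly bonded to the terminal C8. The whole reaction as drawn: `CO[C:5]([C@H:4](C)[CH2:1][CH:7]=[CH2:8])=[CH2:2]>>CO/[C:5](=[CH:4]/C)[CH2:2][CH2:8][CH:7]=[CH2:1]`. The step drawn here, read from left to right, is a Cope rearrangement.

Which bonds must change? The new bond C8-C2 forms and C1-C4 breaks. C7-C1 rises to a double bond, and C4-C5 rises to a double bond. C8-C7 drops to a single bond, and C5-C2 drops to a single bond. At the transition state the reacting atoms form a ring of six atoms, and that ring is a boat: its atoms lie roughly as in the boat form of cyclohexane.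

What can be argued from these structures alone? The forecaster reasoned that a boat would suffer eclipsing along the ring. It expected the barrier to stand above that of a chair. The forecaster argued that the methyl and methoxy groups would weaken C1-C4. It concluded that C1-C4 would change before C8-C2. The forecaster reasoned that the more substituted double bond should make the product the more stable side, so the transition state should be early. It expected a path in one stage, with no intermediate.

A sceptic tests all of that against the calculation. For the path that comes next, unless the sentence names something else, read every energy as electronic energy at B3LYP-D3(BJ)/def2-SVP in the gas phase and every barrier as measured from the minimum at the reactant end of the path. Here the charges are IAO charges and the bond orders are of Wiberg's kind, in the IAO basis.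

What do C8-C2 and C1-C4 measure near the start of the stretch? Once 2% of the stretch of the path in which the bonds change lies behind, the electronic energy at B3LYP-D3(BJ)/def2-SVP in the gas phase has come to 16.7 kcal/mol above the minimum at the reactant end of the path; C8-C2 measures 2.62 Å (bond order 0.04), C1-C4 measures 1.65 Å (0.91). And the same two bonds further along? Once 50% of that stretch lies behind, the energy has come to 39.8 kcal/mol; C8-C2 measures 2.15 Å (bond order 0.44), C1-C4 measures 2.18 Å (0.43). At 50% of that stretch the path is not yet at its end: the energy there lies 34.7 kcal/mol above the minimum at the product end of the path. Computed for the step is a reaction energy of 5.1 kcal/mol between the minima at the two ends of the path, in electronic energy at B3LYP-D3(BJ)/def2-SVP in the gas phase.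

Where on the stretch does the transition state lie? 52% of the stretch of the path in which the bonds change lies before the transition state. The blind forecast that the transition state would be early does not hold: the two forming and breaking bonds have made 52% of their change in bond order at the transition state, on average: by that measure (under 40% early, over 60% late) it is central; where it lies on the way, in per cent of the stretch, is another measure.

Which of C1-C4 and C8-C2 changes sooner? C1-C4 reaches half of its change at 46% of the stretch of the path in which the bonds change; C8-C2 reaches half of its change at 54% of that stretch. The blind forecast that C1-C4 would change before C8-C2 along the path has the numbers leaning in its favour: they put C1-C4 ahead, though not by enough on every measure for a firm call.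

How high is the saddle point above the reactant? The calculation offers a barrier that comes to 46.4 kcal/mol above the minimum at the reactant end of the path, in electronic energy at ωB97M-V/def2-TZVP//B3LYP-D3(BJ)/def2-SVP in the gas phase. Beside it stands a barrier that comes to 39.9 kcal/mol above the minimum at the reactant end of the path, in electronic energy at B3LYP-D3(BJ)/def2-SVP in the gas phase. The blind forecast of 39.0 kcal/mol for the barrier in electronic energy above the minimum at the reactant end of the path at B3LYP-D3(BJ)/def2-SVP in the gas phase lies 0.9 kcal/mol under the calculated value and counts as a hit.

And how many stages does the path from C1-C4 to C8-C2 pass through? The blind forecast that the path would run in one stage holds: the path runs in one stage.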